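The forecaster could see the drawn reaction, the bonds that change, the level and the medium. It could see no computed number. The reaction in front of it was `C[C:3]#[N+:2][CH2-:1].C[C:7](C1OCCO1)=[CH2:5]>>C[C:3]1=[N:2][CH2:1][C@:7](C)(C2OCCO2)[CH2:5]1`.

The step drawn here, read from left to right, is a 1,3-dipolar cycloaddition of a nitrile ylide to an alkene.

Partner A is `[CH2-:1][N+:2]#[C:3]C`, which bears C1, N2 and C3, and partner B is `[CH2:5]=[C:7](C)C1OCCO1`, which bears C5 and C7. In partner A, C3 carries a methyl group, N2 stands in the middle, and C1 is a methylene end. In partner B, C7 carries a methyl group and a ring with two oxygens, while C5 is a bare methylene. Two bonds form, C3-C5 and C1-C7, N2-C3 drops from a triple to a double bond, and C5-C7 drops to a single bond.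

What would somebody expect from these structures alone? The forecaster reasoned that neither substituent on C7 was conjugated with the double bond. It judged the alkene essentially unactivated. The barrier should lie above what an electron-poor alkene would give.

How should the two new bonds compare? The forecaster judged C7 a doubly substituted terminus that was not electrophilic, and it expected C1-C7 to lag. The forecaster reasoned that C3-C5 should form more readily because C5 was a bare methylene with the larger orbital coefficient. It expected C3-C5 to be clearly shorter than C1-C7 at the transition state.

Where on the path should the saddle point lie? The forecaster reasoned that the step should release a great deal of energy, and that the saddle point should come while both forming bonds were still long. The forecaster concluded that the transition state would be early.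

The first question for the calculation is the height of the climb. The level is ωB97M-V/def2-TZVP//B3LYP-D3(BJ)/def2-SVP in the gas phase, the energies are given in electronic energy and a barrier is counted from the separated molecules, unless something else is named. Level after level on the same structures (the saddle point and the minima on both sides, from B3LYP-D3(BJ)/def2-SVP), the barrier in electronic energy above the separated molecules in the gas phase reads 3.0 kcal/mol at B3LYP-D3(BJ)/def2-SVP, 2.0 kcal/mol at B3LYP-D3(BJ)/6-31G(d), 5.6 kcal/mol at B3LYP-D3(BJ)/def2-TZVP, 5.3 kcal/mol at ωB97X-D/def2-SVP and 6.4 kcal/mol at ωB97M-V/def2-TZVP. The blind forecast of 12.0 kcal/mol for the barrier in electronic energy above the separated molecules at ωB97M-V/def2-TZVP//B3LYP-D3(BJ)/def2-SVP in the gas phase turned out 5.6 kcal/mol too high.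

What does each partner pay to reach the shape of the saddle point? The electronic distortion energy of partner B at B3LYP-D3(BJ)/def2-SVP in the gas phase, 5.6 kcal/mol, is smaller than that of partner A, 9.6 kcal/mol. Against that cost stands an electronic interaction energy of -12.1 kcal/mol between the two distorted partners at the transition state at B3LYP-D3(BJ)/def2-SVP in the gas phase. Over the whole step, the calculation reports a -79.3 kcal/mol reaction energy at ωB97M-V/def2-TZVP//B3LYP-D3(BJ)/def2-SVP in the gas phase, in electronic energy, between the separate, relaxed molecules of the two sides.

Now the geometry, one new bond at a time. The optimised saddle point has a C3-C5 distance of 2.42 Å at the transition state. The forecast of 2.20 Å for C3-C5 turned out 0.22 Å too short.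

The other new bond comes with a C1-C7 distance of 2.56 Å. The forecast of 2.60 Å for C1-C7 turned out 0.04 Å too long, which counts as a hit. Set side by side, C3-C5 at the transition state, 2.42 Å, is shorter than C1-C7, 2.56 Å. The ring of the product then has a C3-C5 distance of 1.52 Å at the product end of the path and a C1-C7 distance of 1.56 Å.

Which pair of frontier orbitals lies closer in the separate partners? The gap from the HOMO of partner A to the LUMO of partner B at B3LYP-D3(BJ)/def2-SVP, 5.5 eV, is smaller than the gap from the HOMO of partner B to the LUMO of partner A at B3LYP-D3(BJ)/def2-SVP, 6.9 eV.

Two further measures enter from here on. By bond order is meant the Wiberg bond order in the IAO basis, by charge the IAO charge, at B3LYP-D3(BJ)/def2-SVP.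

Which way does charge move on the way to the saddle point? Partner A has given up 0.12 e of charge at the transition state, and partner B has taken up 0.12 e of charge at the transition state. Atom by atom, the path runs from a charge of -0.07 e on C3 at the reactant end of the path to a charge of 0.05 e on C3 at the transition state. At the methylene end of partner A, it runs from a charge of -0.30 e on C1 at the reactant end of the path to a charge of -0.24 e on C1 at the transition state.

Do the changes come in sequence along the path, or all at once? Along the path the bonds change in one stage, and along the path C3-C5 and C1-C7 change together.

The last question is how far along the path the bonds have come. The two new bonds show C3-C5 with a bond order of 0.24 at the transition state and C1-C7 with a bond order of 0.20. The two bonds present from the start show C5-C7 with a bond order of 1.65 and C1-N2 with a bond order of 1.46. As a share of the whole change, C3-C5 has made 24% of its change in bond order, and C1-C7 has made 21% of its change in bond order. The two forming bonds have made 23% of their change in bond order on average. The blind forecast that the transition state would be early holds: the saddle point is early.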